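How does this bicyclic adduct come apart, and how high is the climb on the way?

Let us take it slowly and begin with the reaction as drawn: `CN(C)C(=O)[C:10]1=[CH:7][C@@H:9]2[C:8](=O)[O:2][C@H:11]1[C:5](C(F)(F)F)=[CH:4]2>>O=[C:8]=[O:2].CN(C)C(=O)[c:10]1[cH:11][c:5](C(F)(F)F)[cH:4][cH:9][cH:7]1`. Start with the atoms at the two bonds that break, C9-C8 and C11-O2. C8 carries a carbonyl oxygen and is bonded to O2, so these two atoms form a bridge that links C9 to C11. C11 has two carbon neighbours: C10, which carries the dimethylamide group, and C5, which carries the trifluoromethyl group. C9 bears one hydrogen and is bonded to C7 and C4. The carbon ring of the reactant has six members and holds two double bonds. These are C7-C10 and C4-C5. On the right of the arrow stand carbon dioxide, built from C8, O2 and the carbonyl oxygen, and a benzene ring that still bears both groups.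

The step drawn here, read from left to right, is a retro-Diels-Alder loss of carbon dioxide from the bicyclic adduct of a 2-pyrone and an alkyne.

What might one foresee from the drawing alone? The forecaster reasoned that both scissions belong to one cyclic reorganisation of six electrons, and that the path should run in one stage with no intermediate. The forecaster assumed a transition state in a central position on the path. The forecaster judged C11-O2 to be the weaker bond of the two. The forecaster reasoned, mistakenly, that electron withdrawal at C10 and C5 should make the loss of O2 from C11 easier, when in fact such withdrawal destabilises any positive charge that builds at C11 as O2 leaves. It expected C11-O2 to change before C9-C8. For the height of the barrier, the forecaster reasoned in the same vein that the electron-poor ring substituents should lower it somewhat.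

Now we can walk along the path. For the energies that follow, energies are given in electronic energy at B3LYP-D3(BJ)/def2-SVP in the gas phase, unless something else is named, and a barrier is counted from the minimum at the reactant end of the path. The bond orders are of Wiberg's kind, in the IAO basis. The blind forecast that the path would run in one stage holds: the path runs in one stage.

Where does the transition state lie? The transition state lies at 35% of the stretch of the path in which the bonds change. For the bonds at C9 and C11, at 35% of the stretch of the path in which the bonds change the electronic energy at B3LYP-D3(BJ)/def2-SVP in the gas phase is 14.8 kcal/mol above the minimum at the reactant end of the path, with C9-C8 at 1.76 Å (bond order 0.64), C11-O2 at 1.91 Å (0.46). The blind forecast that the transition state would be central does not hold: judged by how far the bond changes have come at the transition state, 39% on average (under 40% early, over 60% late), the transition state is early; the per cent of the stretch says where it lies on the way, which is another measure.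

Do C11-O2 and C9-C8 change together, or one after the other? The blind forecast that C11-O2 would change before C9-C8 along the path has the numbers leaning in its favour: they put C11-O2 ahead, though not by enough on every measure for a firm call. At the transition state, C9-C8 is less advanced than C11-O2.

And how high is the climb? In the calculation it comes out as a 19.6 kcal/mol barrier in electronic energy above the minimum at the reactant end of the path at ωB97M-V/def2-TZVP//B3LYP-D3(BJ)/def2-SVP in the gas phase, and as a 14.8 kcal/mol barrier in electronic energy above the minimum at the reactant end of the path at B3LYP-D3(BJ)/def2-SVP in the gas phase. The blind forecast of 26.0 kcal/mol for the barrier in electronic energy above the minimum at the reactant end of the path at B3LYP-D3(BJ)/def2-SVP in the gas phase was 11.2 kcal/mol too high.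

Turn once more to C8 and O2, where at 96% of the stretch of the path in which the bonds change the electronic energy at B3LYP-D3(BJ)/def2-SVP in the gas phase is 23.7 kcal/mol below the minimum at the reactant end of the path, with C9-C8 at 2.36 Å (bond order 0.08), C11-O2 at 2.36 Å (0.02).

At 96% of that stretch the path is not yet at its end: the energy there lies 29.9 kcal/mol above the minimum at the product end of the path. The calculation gives a reaction energy of -53.6 kcal/mol in electronic energy between the minima at the two ends of the path at B3LYP-D3(BJ)/def2-SVP in the gas phase.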